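`C[Si](C)(C)[C:6]1=[CH:2][C@H:4](C)[C:5](=[O:7])[CH2:1]1`

Which bonds have to break and which have to form, C4-C5 and C1-C5 included, in this step: `C[Si](C)(C)[C:6]1=[CH:2][C@H:4](C)[C:5](=[O:7])[CH2:1]1>>C[Si](C)(C)[C:6](/[CH:2]=[CH:4]/C)=[CH2:1].[C-:5]#[O+:7]`?

The step drawn here, read from left to right, is a cheletropic loss of carbon monoxide from a cyclic ketone to a diene.

C4-C5 and C1-C5 are the two bonds that break, and both end at the carbonyl carbon C5. The left side is one molecule, a cyclic ketone with a five-membered ring. Its ring atoms run C5, C4, C2, C6, C1, and C1 is joined back to C5. C2-C6 is the double bond of the ring, and O7 is the carbonyl oxygen on C5. C4 is a stereocentre bearing a methyl group and a hydrogen, C2 bears one hydrogen, C6 bears the trimethylsilyl group, and C1 is a methylene carbon. The right side is two molecules. One is carbon monoxide, made of C5 and O7: C5-O7 rises to a triple bond, drawn with a formal negative charge on C5 and a formal positive charge on O7. The other is the open-chain diene, whose carbons run C1, C6, C2, C4. No new bond joins atoms that were apart in the ketone. C6-C1 rises to a double bond, C2-C6 drops to a single bond, and C4-C2 rises to a double bond, drawn trans.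

All energies are electronic energies in the gas phase; the two levels differ in how the energy is computed, not in the structures: the geometries are those of B3LYP-D3(BJ)/def2-SVP; a reaction energy is the difference between the separate, relaxed molecules of the two sides.

This step's reaction energy is 29.3 kcal/mol at B3LYP-D3(BJ)/def2-SVP and 25.3 kcal/mol at ωB97M-V/def2-TZVP: a shift of -4.0 kcal/mol.

Among the 454 steps counted for this class, the shift has its median at -4.6 kcal/mol; -6.5 kcal/mol to -3.4 kcal/mol holds eight of ten; this step is among those counted and lies inside that span.

Given a further step of the class, take 4.6 kcal/mol off the value at B3LYP-D3(BJ)/def2-SVP, and the result estimates that step's reaction energy at ωB97M-V/def2-TZVP; 1.9 kcal/mol is the margin (how far that span reaches from its median); the margin is on the shift between the two levels alone, not on how accurate either level is.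

Worked on this step, 29.3 kcal/mol less 4.6 kcal/mol makes 24.7 kcal/mol; at ωB97M-V/def2-TZVP the calculation gives 25.3 kcal/mol, a gap of 0.6 kcal/mol, inside the margin.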